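Question: which bonds have to be made and broken in `CC[C:9](=[CH2:3])[CH:7]=[O:4].C1[CH:5]=[CH:6]1>>CC[C:9]1=[CH:7][O:4][C@@H:6]2C[C@@H:5]2[CH2:3]1`, and what barrier does this step have?

The step drawn here, read from left to right, is a hetero-Diels-Alder reaction of a heterodiene with an alkene.

The bonds to make are C3-C5 and O4-C6, and none is broken outright. C3-C9, C7-O4 and C5-C6 each drops to a single bond, and C9-C7 rises to a double bond. The heterodiene is an aldehyde: C7 carries one hydrogen and is double-bonded to O4, and C9 bears an ethyl group and the methylene end C3. The alkene is cyclopropene, with one hydrogen on each of C5 and C6 and a methylene group closing its three-membered ring. The product has a new six-membered ring, fused at C5-C6 to the three-membered ring. At the saddle point the reacting atoms form a ring of six atoms, in the exo shape.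

In this class two molecules meet at the saddle point; level, geometries and harmonic frequencies: B3LYP-D3(BJ)/def2-SVP, gas phase; both barriers count from the separated molecules.

To the electronic barrier is added the change in zero-point energy, the energy that a molecule's vibrations keep even at absolute zero.

This step's barrier: 12.0 kcal/mol in electronic energy, 13.4 kcal/mol with zero-point energy; the correction is +1.4 kcal/mol.

+1.7 kcal/mol is the median correction over 153 of the class's steps, and +1.4 kcal/mol to +2.0 kcal/mol holds four in five of them; the step told here lies at the lower end of that range.

The rule to carry over: electronic barrier plus 1.7 kcal/mol gives the barrier with zero-point energy, within 0.3 kcal/mol for at least four in five counted steps.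

Here: 13.7 kcal/mol by the sum, 13.4 kcal/mol by the calculation: 0.3 kcal/mol apart, inside the margin.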